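As drawn in `O=[C:8]=[CH:1]Cl.O=[N+]([O-])c1cccc([CH:3]=[O:2])c1>>O=[N+]([O-])c1cccc([C@@H:3]2[C@H:1](Cl)[C:8](=O)[O:2]2)c1`, C1 of the ketene bears a chlorine atom and a hydrogen, and the neighbouring C8 bears the ketene oxygen; in the partner, C3 bears a hydrogen and an aryl ring, and O2 is double-bonded to C3. The step drawn here, read from left to right, is a [2+2] cycloaddition of a ketene with a carbonyl compound to a beta-lactone.

The first molecule, `O=[C:8]=[CH:1]Cl`, is chloroketene: C8 stands at the centre of two cumulated double bonds, one to C1 and one to its oxygen, and carries no hydrogen. The second molecule, `O=[N+]([O-])c1cccc([CH:3]=[O:2])c1`, is meta-nitrobenzaldehyde: the formyl carbon C3 is attached to a six-membered benzene ring, and one ring carbon lies between that point of attachment and the ring carbon with the nitro group. The nitro group is drawn with a positive nitrogen and one negative oxygen, and the molecule as a whole is neutral. Neither reactant contains a stereocentre.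

Two bonds form between the molecules. C1-C3 forms between the chlorine-bearing carbon and the formyl carbon, and C8-O2 forms between the central ketene carbon and the aldehyde oxygen. In the same step, C1-C8 drops to a single bond, and C3-O2 drops to a single bond. The oxygen on C8 remains double-bonded to it, and the nitro group and benzene ring are drawn unchanged.

The product, `O=[N+]([O-])c1cccc([C@@H:3]2[C@H:1](Cl)[C:8](=O)[O:2]2)c1`, contains a new four-membered lactone ring made up of C1, C3, O2 and C8. C8 is now the ring carbonyl carbon, C1 bears chlorine and hydrogen, and C3 bears hydrogen and the aryl ring; C1 and C3 are both drawn as stereocentres of defined configuration.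

B3LYP-D3(BJ)/def2-SVP, gas phase, for energies, geometries and harmonic frequencies alike; in this class two molecules meet at the saddle point, and both barriers count from the separated molecules. Added here is the change in zero-point energy, the energy that a molecule's vibrations keep even at absolute zero. A correction of +1.3 kcal/mol leads from 12.8 kcal/mol in electronic energy to 14.1 kcal/mol with zero-point energy. In the 380 reactions counted for this class the median correction is +1.6 kcal/mol, four in five from +1.2 kcal/mol to +1.9 kcal/mol. What to try on a further reaction of the class: add 1.6 kcal/mol, allow a margin of 0.4 kcal/mol; at least four cases in five stayed inside that. Here: 14.4 kcal/mol by the sum, 14.1 kcal/mol by the calculation: 0.3 kcal/mol apart, inside the margin.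

How often such an estimate holds was counted on some computed cases of the class; for further cases it may hold less often.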